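Notes to self on the azide plus pentene step. Start with the drawn structures: `N#CC[N:5]=[N+:6]=[N-:9]` carries a cyanomethyl group on N5, while N9 is the bare terminal nitrogen and N6 sits between them. In `CCC[CH:7]=[CH2:2]` the terminal methylene is C2 and the propyl chain hangs on C7. The product `CCC[C@@H:7]1[N:9]=[N:6][N:5](CC#N)[CH2:2]1` is a five-membered ring. N5-C2 forms and N9-C7 forms, both in the same step, and C2-C7 and N5-N6 each drop to a single bond.

Before any numbers, the blind estimate. The forecaster reasoned that the cyano group would make the azide a somewhat keener partner, but that the plain alkene would offer only a middling orbital match. It reasoned that the azide should have to bend and the alkene to pyramidalise before the new bonds could start, so the climb was expected to be sluggish. For the energy of reaction, the forecaster argued that two pi bonds would be traded for two sigma bonds and a ring. It thought that giving up the cumulated bonding of the azide should keep the release of energy moderate.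

Convention for everything below: energies are given in electronic energy at ωB97M-V/def2-TZVP//B3LYP-D3(BJ)/def2-SVP in the gas phase, unless something else is named, and a barrier is counted from the separated molecules. For the saddle point the calculation gives a barrier of 17.6 kcal/mol in electronic energy above the separated molecules at ωB97M-V/def2-TZVP//B3LYP-D3(BJ)/def2-SVP in the gas phase. On that height, the blind forecast of 24.5 kcal/mol for the barrier in electronic energy above the separated molecules at ωB97M-V/def2-TZVP//B3LYP-D3(BJ)/def2-SVP in the gas phase was 6.9 kcal/mol too high. Across the whole step there is a reaction energy in electronic energy between the separate, relaxed molecules of the two sides at ωB97M-V/def2-TZVP//B3LYP-D3(BJ)/def2-SVP in the gas phase that comes to -35.2 kcal/mol. The blind forecast of -26.0 kcal/mol for the reaction energy in electronic energy between the separate, relaxed molecules of the two sides at ωB97M-V/def2-TZVP//B3LYP-D3(BJ)/def2-SVP in the gas phase was 9.2 kcal/mol too high.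

Now the same saddle point in other kinds of energy. With vibrations at their ground level, going from electronic energy to electronic energy with zero-point energy at B3LYP-D3(BJ)/def2-SVP in the gas phase raises the barrier, counted from the separated molecules, by 1.2 kcal/mol. The enthalpy of activation is the difference in enthalpy between the transition state and its starting point, meaning electronic energy plus zero-point and thermal terms. Here, going from electronic energy to enthalpy at B3LYP-D3(BJ)/def2-SVP in the gas phase moves the barrier, counted from the separated molecules, by 0.6 kcal/mol, which counts as about the same. The free energy is the next kind to write down, and I get a barrier of 31.4 kcal/mol in free energy (harmonic, 1 atm) above the separated molecules at ωB97M-V/def2-TZVP//B3LYP-D3(BJ)/def2-SVP in the gas phase. Treating the low modes differently yields a barrier of 32.2 kcal/mol in free energy (low modes after Grimme, 1 atm) above the separated molecules at ωB97M-V/def2-TZVP//B3LYP-D3(BJ)/def2-SVP in the gas phase. Changing the standard state of the harmonic value leaves a barrier of 29.5 kcal/mol in free energy (harmonic, 1 M) above the separated molecules at ωB97M-V/def2-TZVP//B3LYP-D3(BJ)/def2-SVP in the gas phase.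

Then the starting point of the count. The two partners form a complex, and from it the climb is a barrier of 21.4 kcal/mol in electronic energy above the complex of the two partners at ωB97M-V/def2-TZVP//B3LYP-D3(BJ)/def2-SVP in the gas phase. In free energy the same zero has a barrier of 24.9 kcal/mol in free energy (harmonic, 1 atm) above the complex of the two partners at ωB97M-V/def2-TZVP//B3LYP-D3(BJ)/def2-SVP in the gas phase. At the geometry level, counted from the complex of the two partners the barrier in electronic energy at B3LYP-D3(BJ)/def2-SVP in the gas phase is 5.2 kcal/mol higher than counted from the separated molecules. One caution: in a basis of this size each partner borrows the other's basis functions once the two are close, which lowers the complex and the transition state by a few kcal/mol against the separated molecules (basis-set superposition).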